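`Brc1ccc2n(c1)[c:7]([c:4]([n:8]2)-[c:2]1[c:1](OC)c(cc[cH:5]1)OC)[NH:3]C1CCCC1`

A: The bond C4-C2 is the axis to watch in `Brc1ccc2n(c1)[c:7]([c:4]([n:8]2)-[c:2]1[c:1](OC)c(cc[cH:5]1)OC)[NH:3]C1CCCC1`, compound P, where it joins a fused ring system to a benzene ring. The fused system carries a bromine atom on its far ring and a cyclopentyl group on its amine, while the benzene ring carries a pair of methoxy groups. Next to the axis of compound P, N8 is bare, C7 bears a nitrogen substituent, C5 bears a hydrogen and C1 bears a methoxy group.

B: The neural network potential OrbMol v2 supplied both energies and geometries. Next comes `C1[C@H]([C@H](NC(=O)N[c:14]2[c:16]([cH:11]ccc2)-[c:12]2[n:15]nn[n:9]2[CH3:13])CCC1)CN1C[C@H](Cc2ccc(cc2)F)CCC1`, compound Q, which turns about C12-C16, the bond from a tetrazole ring to a benzene ring. A urea on that benzene ring leads out to a cyclohexane ring, and from there to a piperidine ring with a fluorobenzyl group. Of the four atoms beside the axis of compound Q, C14 bears a nitrogen substituent, C11 bears a hydrogen, N9 bears a methyl group and N15 is bare.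

A: Then `O(C)c1[c:23]([c:18](-[c:20]2[c:19]([NH:22]S(=O)(c3ccc(OC)cc3)=O)ccc[n:21]2)[cH:17]cc1)OC`, compound R, with C20-C18 linking a pyridine ring to a dimethoxybenzene ring. The pyridine ring holds a sulfonamide, and its sulfur atom carries a methoxyphenyl group. Of the four atoms beside the axis of compound R, C23 bears a methoxy group, C17 bears a hydrogen, C19 bears a nitrogen substituent and N21 is bare.

B: In each the step is a turn around the bond between two aromatic rings, through the plane.

A: How do the barriers rank?

B: Begin with the atoms that meet on the way through. Going through the plane brings C7 of compound P past C5 and N8 past C1. Where C7 of compound P passes C5, the nearest approach is H3···H5 at 1.96 Å.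

A: Compound Q comes next. In the flat form of compound Q N9 lines up with C11, and N15 with C14. Where N9 of compound Q passes C11, the nearest approach is H13···H11 at 2.12 Å.

B: Compound R completes the set. Going through the plane brings C19 of compound R past C17 and N21 past C23. Where C19 of compound R passes C17, the nearest approach is H22···H17 at 1.81 Å.

A: Now follow the rings as they turn. The angle between the two ring planes of compound P goes from about 65° in the starting form to 5° at the top of the barrier and to about 85° in the final form. The twist of one ring against the other of compound Q moves from about 40° through 0° at the top of the barrier to about 40°. The twist of one ring against the other of compound R goes from about 65° in the starting form to 3° at the top of the barrier and to about 80° in the final form.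

B: The potential stands in for ωB97M-V with def2-TZVPD.

A: Then give me the energies.

B: Barriers count from the first minimum, as gas-phase electronic energy. The computation yields a climb of 1.9 kcal/mol to the saddle point for compound Q and a 7.5 kcal/mol barrier for compound P.

A: It also gives a 15.7 kcal/mol barrier for compound R.

B: A single starting conformer stands behind each barrier. The end of compound Q lies at 0.1 kcal/mol against the start, which counts as level. The step of compound P ends 3.6 kcal/mol above its start.

A: Each molecule has a single computed transition state here, and others may exist. Counted from the start, the final form of compound R is 1.5 kcal/mol higher.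

B: The barriers rise in the order compound Q, compound P, compound R.

A: Keep in view the urea arm of compound Q, the bromine atom of compound P and the sulfonyl group of compound R.

B: The molecules differ in more than the groups next to the axis.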